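`Brc1ccc([C@@H:2]([CH:7]=[CH2:4])[S:6][C:9]#[N:1])cc1`

N1-C4 has to form and S6-C2 has to break, in `Brc1ccc([C@@H:2]([CH:7]=[CH2:4])[S:6][C:9]#[N:1])cc1>>Brc1ccc(/[CH:2]=[CH:7]/[CH2:4][N:1]=[C:9]=[S:6])cc1`. I read the left side first. C2 carries the aryl ring, a hydrogen, S6 and C7. S6 is tied to C9, and C9 is tied to N1 by a triple bond. C7 and C4 make up the alkene. Now the right side. N1 sits on C4, and S6 is the terminal atom on C9.

As drawn, from left to right, this step is a [3,3]-sigmatropic rearrangement of an allylic cyanate or thiocyanate to an isocyanate or isothiocyanate.

I write down the remaining changes. C2-C7 rises to a double bond. C7-C4 drops to a single bond. C9-S6 rises to a double bond. N1-C9 drops to a double bond. At the transition state the reacting atoms form a ring of six atoms. That settles the bonds.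

Now the energy. How high is the saddle point? Which number do I call the barrier? Does that number move when the kind of energy changes? From which zero do I count?

I fix the convention: the level is ωB97M-V/def2-TZVP//B3LYP-D3(BJ)/def2-SVP in the gas phase and the energies are given in electronic energy, unless something else is named; a barrier is counted from the reactant at its lowest located minimum. The calculation gives a 22.5 kcal/mol barrier at ωB97M-V/def2-TZVP//B3LYP-D3(BJ)/def2-SVP in the gas phase, in electronic energy, above the reactant at its lowest located minimum. That is my anchor. From here the saddle point stays put, and I change the bookkeeping one term at a time.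

The next rung is a 22.4 kcal/mol barrier at ωB97M-V/def2-TZVP//B3LYP-D3(BJ)/def2-SVP in the gas phase, in electronic energy with zero-point energy, above the reactant at its lowest located minimum. Then comes a 21.9 kcal/mol barrier at ωB97M-V/def2-TZVP//B3LYP-D3(BJ)/def2-SVP in the gas phase, in enthalpy, above the reactant at its lowest located minimum. One rung on, I reach a 23.3 kcal/mol barrier at ωB97M-V/def2-TZVP//B3LYP-D3(BJ)/def2-SVP in the gas phase, in free energy (harmonic, 1 atm), above the reactant at its lowest located minimum. The soft vibrations get their own treatment in a 23.0 kcal/mol barrier at ωB97M-V/def2-TZVP//B3LYP-D3(BJ)/def2-SVP in the gas phase, in free energy (low modes after Grimme, 1 atm), above the reactant at its lowest located minimum.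

One term is left. The standard state of a free energy for a dissolved species names the concentration to which that free energy refers. I change it and write down a 23.3 kcal/mol barrier at ωB97M-V/def2-TZVP//B3LYP-D3(BJ)/def2-SVP in the gas phase, in free energy (harmonic, 1 M), above the reactant at its lowest located minimum. With the soft vibrations treated as before, I have a 23.0 kcal/mol barrier at ωB97M-V/def2-TZVP//B3LYP-D3(BJ)/def2-SVP in the gas phase, in free energy (low modes after Grimme, 1 M), above the reactant at its lowest located minimum. One cross-check comes from the level of the geometries: the barrier, counted from the reactant at its lowest located minimum, moves by 0.5 kcal/mol, which counts as about the same, when free energy (low modes after Grimme, 1 M) takes the place of electronic energy at B3LYP-D3(BJ)/def2-SVP in the gas phase.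

Now the zero. One molecule reacts here, so I have no pair of partners to separate. The path itself begins at a minimum, and that gives me a second starting point. From it I read a 22.5 kcal/mol barrier at ωB97M-V/def2-TZVP//B3LYP-D3(BJ)/def2-SVP in the gas phase, in electronic energy, above the minimum at the reactant end of the path.

Where does the step lead?

I note a -16.3 kcal/mol reaction energy at B3LYP-D3(BJ)/def2-SVP in the gas phase, in electronic energy, between the minima at the two ends of the path.

I get a -7.2 kcal/mol reaction energy at ωB97M-V/def2-TZVP//B3LYP-D3(BJ)/def2-SVP in the gas phase, in electronic energy, between the minima at the two ends of the path.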